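Look at the board with me: `[c:8]1(c2ccc(OCc3ccccc3)cc2ncc1)[Cl:9].C[S-:5]>>[Cl-:9].c1c(COc2ccc3c(c2)ncc[c:8]3[S:5]C)cccc1`. The forecaster reasoned that C8 was activated by its para-like relation to the ring nitrogen, which could carry negative charge as the sulfur adds. In kind, the step is an attack by an anion on an aromatic carbon that carries a halogen. You can read the change straight off the labels: C8-S5 forms and Cl9-C8 breaks.

What would you ask next? Ask how hard the climb should be. The forecaster expected the benzyloxy group on the other ring to raise the barrier slightly. It assumed that the first attraction between the anion and the substrate would leave a barrier counted from that bound pair unchanged. The forecaster judged the thiolate a moderately good donor toward the carbon. It also judged chloride a good leaving group. And what about the shape of the saddle point? The forecaster judged chloride a much weaker base than thiolate, and it expected the step to release energy. It expected the forming C8-S5 bond to stay clearly stretched compared with a normal aryl sulfide bond, and it expected the breaking Cl9-C8 bond to be lengthened moderately.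

Now you can put the forecast beside the calculation. Gas-phase electronic energy is meant, measured from the partners' complex, except where stated. The source of energies and structures is the neural network potential OrbMol v2.

How high is the climb, then? The computation yields a 3.9 kcal/mol barrier. The blind guess of 13.0 kcal/mol for the barrier proved 9.1 kcal/mol too high. And what does the whole step release? Here you have a reaction energy of -28.3 kcal/mol from the first minimum to the last, where the products remain together as one complex. The path started from one starting conformer.

Let us turn to the structures themselves, and you need one convention for that. GFN2-xTB supplied both the charges and the Wiberg bond orders. Which partner gives charge to which? The methanethiolate has given up charge at the transition state, and the substrate has taken up charge at the saddle point.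

Take the forming bond next. The product has C8-S5 measuring 1.78 Å at the product end of the path, and the saddle point shows C8-S5 of length 2.54 Å at the transition state. The guess of 2.15 Å for C8-S5 proved 0.39 Å too short. That same saddle point carries C8-S5 with a bond order of 0.32.

What about the breaking bond? The reactant has Cl9-C8 of length 1.73 Å at the start of the path. At the transition state you read Cl9-C8 with a bond order of 0.92 at the saddle, and the geometry there gives a Cl9-C8 separation of 1.77 Å in the transition state. The forecast of 1.95 Å for Cl9-C8 came out 0.18 Å too long. The potential mimics ωB97M-V/def2-TZVPD. The energy of the saddle point was lowered by three tenths of a kcal/mol, a correction fitted to DFT on related steps.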